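Look at what hangs on the reacting atoms in `CC[N-:3]/[N+:5](C)=[N:7]/C.FC(F)[C:8]#[CH:1]>>CC[N:3]1[N:5](C)[N:7](C)[CH:1]=[C:8]1C(F)F`. In the chain of three nitrogens, N3 carries an ethyl group and the formal negative charge, the middle atom N5 carries a methyl group and the formal positive charge, and N7 carries a second methyl group and is drawn double-bonded to N5. The alkyne is terminal: C1 carries a hydrogen, and C8 carries the difluoromethyl group, with its two fluorines on the carbon next to the triple bond.

The step drawn here, read from left to right, is a 1,3-dipolar cycloaddition of an azimine to an alkyne.

Reading across the arrow, the ethyl end of the chain is joined to the carbon with the difluoromethyl group, and the methyl end is joined to the carbon with the hydrogen. Two bonds form, N7-C1 and N3-C8. N7-N5 drops to a single bond. C1-C8 is drawn triple on the left and double on the right. The ring on the right has five atoms, N3, N5, N7, C1 and C8, and the formal charges of the left side are gone: every atom of the ring is drawn neutral. The methyl groups on N5 and N7 stay where they were, and so does the ethyl group on N3, so the ring ends up with a substituent on all three nitrogens and on C8, and a hydrogen on C1.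

The drawing leaves open how high the transition state lies and where on the path it falls. The level is B3LYP-D3(BJ)/def2-SVP in the gas phase and the energies are given in electronic energy, unless something else is named; a barrier is counted from the complex of the two partners. The charges are IAO charges and the bond orders are of Wiberg's kind, in the IAO basis. The path runs in one stage.

Take N7-C1 and N3-C8 as the pairs to watch: at 24% of the stretch of the path in which the bonds change the electronic energy at B3LYP-D3(BJ)/def2-SVP in the gas phase is 13.9 kcal/mol above the complex of the two partners, with N7-C1 at 2.31 Å (bond order 0.17), N3-C8 at 2.42 Å (0.13).

Where does the transition state lie? The transition state comes at 44% of the stretch of the path in which the bonds change. How high is it? The calculation gives a barrier of 17.3 kcal/mol in electronic energy above the complex of the two partners at B3LYP-D3(BJ)/def2-SVP in the gas phase. Next to it stands a barrier of 19.0 kcal/mol in electronic energy above the complex of the two partners at ωB97M-V/def2-TZVP//B3LYP-D3(BJ)/def2-SVP in the gas phase. How far have the bond changes come there? Judged by how far the bond changes have come, the transition state is early.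

Back to N7-C1 and N3-C8: at 49% of the stretch of the path in which the bonds change the electronic energy at B3LYP-D3(BJ)/def2-SVP in the gas phase is 17.0 kcal/mol above the complex of the two partners, with N7-C1 at 2.01 Å (bond order 0.46), N3-C8 at 2.15 Å (0.37). At 49% of that stretch the path is not yet at its end: the energy there lies 68.3 kcal/mol above the minimum at the product end of the path. The step has a reaction energy in electronic energy between the minima at the two ends of the path at B3LYP-D3(BJ)/def2-SVP in the gas phase that comes to -51.3 kcal/mol.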